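At first sight of `F/[CH:4]=[CH:3]/[CH:7]=[CH2:6].C1CC([CH:8]=[O:5])C1>>F[C@@H:4]1[CH:3]=[CH:7][CH2:6][C@H:8](C2CCC2)[O:5]1` the forecaster reasoned that an aldehyde with nothing to activate it would be a reluctant electrophile. The step drawn here, read from left to right, is a hetero-Diels-Alder reaction of a diene with a heterodienophile. Partner A is `[CH2:6]=[CH:7]/[CH:3]=[CH:4]/F`, which bears C3, C4, C6 and C7, and partner B is `[O:5]=[CH:8]C1CCC1`, which bears O5 and C8. The drawing fixes what must change: C6, the methylene end of the diene, and C8, the carbonyl carbon, form C6-C8, while C4, which bears the fluorine, and the carbonyl oxygen O5 form C4-O5. These two bonds close a six-membered ring with the cyclobutyl group on C8. C7-C3 rises to a double bond, and C6-C7, C3-C4 and C8-O5 drop to single bonds.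

What can be said, from the drawing alone, about how close these atoms come at the transition state? The forecaster thought C6 would be the nucleophilic end of the diene and C8 the electrophilic end of the carbonyl; it expected these two atoms to have drawn close. The forecaster reasoned that fluorine would make C4 less nucleophilic and that O5 would be a poor partner; it expected a wider gap between those two atoms. And the height of the climb? The forecaster argued that neither partner was activated; it expected a barrier above that of an all-carbon case with a good dienophile. And the look of the saddle point? The forecaster concluded that the transition state would be central, with both bonds partly formed.

Now to what has to be checked, beginning with what lies between the two sides. The path runs in one stage. The transition state is endo, its reacting atoms form a ring of six, and it has a single imaginary frequency of 517i cm-1.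

How close have the two carbon atoms come there? The optimised structure has a C6-C8 distance of 2.06 Å at the transition state. The forecast of 2.08 Å for C6-C8 was 0.02 Å too long, which counts as a hit. And the carbon and the oxygen? Here the saddle point has a C4-O5 distance of 2.01 Å. The forecast of 2.40 Å for C4-O5 was 0.39 Å too long. Distances need a yardstick, and the product supplies one: the path ends with a C6-C8 distance of 1.53 Å at the product end of the path and a C4-O5 distance of 1.37 Å.

A distance still leaves open how much bonding is present. Bond orders are Wiberg bond orders in the IAO basis and charges are IAO charges, at B3LYP-D3(BJ)/def2-SVP. The forming bonds show a bond order of 0.46 for C6-C8 at the transition state and a bond order of 0.34 for C4-O5. The carbon chain of partner A shows a bond order of 1.41 for C6-C7, a bond order of 1.43 for C7-C3 and a bond order of 1.40 for C3-C4. The carbonyl of partner B shows a bond order of 1.43 for C8-O5. Where does that leave the forming bonds on their way to the product? C6-C8 stands at 46% of its change in bond order, and C4-O5 stands at 32% of its change in bond order. The two forming bonds have made 39% of their change in bond order on average, and the structure has a synchronicity of 0.82 at the transition state. The blind forecast that the transition state would be central does not hold: this is an early transition state.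

Does charge pass between the partners on the way up? Partner A has given up 0.18 e of charge at the transition state, and partner B has taken up 0.18 e of charge at the transition state. The oxygen is one place to look: the path starts with O5 with a charge of -0.38 e at the reactant end of the path and the saddle point has O5 with a charge of -0.46 e at the transition state. Which frontier pairing has the narrower gap? The gap from the HOMO of partner B to the LUMO of partner A at B3LYP-D3(BJ)/def2-SVP, 6.0 eV, is larger than the gap from the HOMO of partner A to the LUMO of partner B at B3LYP-D3(BJ)/def2-SVP, 5.7 eV.

Only now do energies enter, and their terms have to be fixed. Unless something else is named, an energy here is an enthalpy at PBE0-D3(BJ)/def2-SVP on geometries from B3LYP-D3(BJ)/def2-SVP in the gas phase and a barrier is counted from the separated molecules. What does the deformation of each partner cost? The electronic distortion energy of partner A at B3LYP-D3(BJ)/def2-SVP in the gas phase, 25.3 kcal/mol, is larger than that of partner B, 13.1 kcal/mol. Against that cost stands an electronic interaction energy of -21.6 kcal/mol between the two distorted partners at the transition state at B3LYP-D3(BJ)/def2-SVP in the gas phase. The 25.3 kcal/mol of electronic energy to distort partner A, the 13.1 kcal/mol of electronic energy to distort partner B and the electronic interaction energy of -21.6 kcal/mol between them add up to the barrier of 16.8 kcal/mol in electronic energy above the separated molecules at B3LYP-D3(BJ)/def2-SVP in the gas phase. How much does the whole step release? It carries a -39.2 kcal/mol reaction energy between the separate, relaxed molecules of the two sides, in enthalpy at PBE0-D3(BJ)/def2-SVP//B3LYP-D3(BJ)/def2-SVP in the gas phase. One question remains, the height of the climb itself. The calculation gives a 15.5 kcal/mol barrier above the separated molecules, in enthalpy at PBE0-D3(BJ)/def2-SVP//B3LYP-D3(BJ)/def2-SVP in the gas phase. The blind forecast of 26.0 kcal/mol for the barrier in enthalpy above the separated molecules at PBE0-D3(BJ)/def2-SVP//B3LYP-D3(BJ)/def2-SVP in the gas phase was 10.5 kcal/mol too high. For steps of this kind the more reliable ωB97M-V/def2-TZVP puts the reaction energy about 7 kcal/mol higher than PBE0-D3(BJ)/def2-SVP does, which would make it about -32 kcal/mol in enthalpy for this step. ωB97M-V/def2-TZVP also gives this step an electronic barrier of 21.6 kcal/mol.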